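In `C[C:2]([CH:1]=[CH2:7])=[CH2:6].COC(=O)[C:8](F)=[CH2:5]>>COC(=O)[C@@:8]1(F)[CH2:6][C:2](C)=[CH:1][CH2:7][CH2:5]1`, the reacting atoms of the first molecule are C6, C2, C1 and C7, with a methyl group on C2 and methylene ends at C6 and C7. The second molecule has a methylene end at C5, while C8 carries a fluorine atom and a methoxycarbonyl group. Two bonds form, C7-C5 and C6-C8, and the product is a six-membered ring. C1-C2 rises to a double bond, and C7-C1, C2-C6 and C5-C8 each drop to a single bond. In the product ring C6 links C8 to C2, and C7 links C1 to C5. C8 ends up with four carbon or fluorine neighbours and no hydrogen. As drawn, from left to right, this step is a Diels-Alder reaction. The path treated here runs through an exo transition state, with the ester carbonyl group s-cis to the C5-C8 double bond.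

From the structures one would expect the ester group to activate the alkene by lowering its empty orbital energy. It should also stabilise partial negative charge at C8. The fluorine on C8 should add some inductive pull. The forecaster judged that the fully substituted C8 would push the barrier up a little. The forecaster reasoned that trading two pi bonds for two new single bonds should release energy. It expected the quaternary fluorinated carbon to take back a small part of that gain.

How high is the climb to the saddle point? What follows is electronic energy at ωB97M-V/def2-TZVP on geometries from B3LYP-D3(BJ)/def2-SVP in the gas phase, with each barrier counted from the separated molecules, wherever nothing else is named. The calculation arrives at a 19.5 kcal/mol barrier in electronic energy above the separated molecules at ωB97M-V/def2-TZVP//B3LYP-D3(BJ)/def2-SVP in the gas phase. The blind forecast of 19.0 kcal/mol for the barrier in electronic energy above the separated molecules at ωB97M-V/def2-TZVP//B3LYP-D3(BJ)/def2-SVP in the gas phase lies 0.5 kcal/mol under the calculated value and counts as a hit.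

The same stationary points can be scored at other levels. With the saddle point and the minima on both sides kept as optimised at B3LYP-D3(BJ)/def2-SVP, the barrier in electronic energy above the separated molecules in the gas phase comes to 12.5 kcal/mol at B3LYP-D3(BJ)/def2-SVP, 12.4 kcal/mol at B3LYP-D3(BJ)/6-31G(d), 16.5 kcal/mol at B3LYP-D3(BJ)/def2-TZVP, 19.1 kcal/mol at ωB97X-D/6-311+G(d,p) and 19.5 kcal/mol at ωB97M-V/def2-TZVP. With the functional kept and the basis set changed, set against B3LYP-D3(BJ)/def2-SVP, B3LYP-D3(BJ)/6-31G(d)//B3LYP-D3(BJ)/def2-SVP moves the barrier, counted from the separated molecules, by 0.1 kcal/mol: the two values count as about the same; both barriers are in electronic energy in the gas phase. In the same way, set against B3LYP-D3(BJ)/def2-SVP, B3LYP-D3(BJ)/def2-TZVP//B3LYP-D3(BJ)/def2-SVP raises the barrier, counted from the separated molecules, by 4.0 kcal/mol; both barriers are in electronic energy in the gas phase. With another functional and another basis set, set against B3LYP-D3(BJ)/def2-SVP, ωB97X-D/6-311+G(d,p)//B3LYP-D3(BJ)/def2-SVP raises the barrier, counted from the separated molecules, by 6.6 kcal/mol; both barriers are in electronic energy in the gas phase.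

Where does the step lead? The path has a reaction energy of -42.4 kcal/mol in electronic energy between the minima at the two ends of the path at ωB97M-V/def2-TZVP//B3LYP-D3(BJ)/def2-SVP in the gas phase. The geometry's own level gives a reaction energy of -39.1 kcal/mol in electronic energy between the minima at the two ends of the path at B3LYP-D3(BJ)/def2-SVP in the gas phase. The separated partners show a reaction energy of -49.5 kcal/mol in electronic energy between the separate, relaxed molecules of the two sides at ωB97M-V/def2-TZVP//B3LYP-D3(BJ)/def2-SVP in the gas phase. The blind forecast of -40.0 kcal/mol for the reaction energy in electronic energy between the separate, relaxed molecules of the two sides at ωB97M-V/def2-TZVP//B3LYP-D3(BJ)/def2-SVP in the gas phase lies 9.5 kcal/mol over the calculated value.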